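`C1CC1[C:5]#[N+:7][O-:6].COC[C:1]#[CH:8]`

To see which bonds have to be made and broken between C5, N7, O6, C1 and C8, start from the drawing: `C1CC1[C:5]#[N+:7][O-:6].COC[C:1]#[CH:8]>>COC[c:1]1[o:6][n:7][c:5](C2CC2)[cH:8]1`. As drawn, from left to right, this step is a 1,3-dipolar cycloaddition of a nitrile oxide to an alkyne. The left-hand molecule, `[O-:6][N+:7]#[C:5]C1CC1`, carries a cyclopropyl group on its nitrile oxide carbon, C5; a triple bond joins C5 to N7, with a formal plus charge on N7 and a formal minus charge on O6. The right-hand molecule, `[CH:8]#[C:1]COC`, is methyl propargyl ether, a terminal alkyne: C1 and C8 share the triple bond, C8 carries the hydrogen and C1 carries the methoxymethyl group. The product, `COC[c:1]1[cH:8][c:5](C2CC2)[n:7][o:6]1`, is a single molecule, an isoxazole with a five-membered ring made up of O6, N7, C5, C8 and C1. Two bonds are new. C5-C8 joins the nitrile oxide carbon to the hydrogen-bearing end of the alkyne, and O6-C1 joins the oxygen to the alkyne carbon that holds the methoxymethyl group. What is gone from the drawing are the two triple bonds, the one between C5 and N7 and the one between C1 and C8, along with the formal charges on N7 and O6. The new ring has C8, with its hydrogen, between the carbon bearing the cyclopropyl group and the carbon bearing the methoxymethyl group. In this class two molecules become one; the geometries, the harmonic frequencies and the energies all come from one level, B3LYP-D3(BJ)/def2-SVP in the gas phase; both reaction energies are taken between the separate, relaxed molecules of the two sides, the reactant side's energy being taken off the product side's. This step has an electronic reaction energy of -83.5 kcal/mol; with zero-point energy it stands at -78.7 kcal/mol: a correction of +4.8 kcal/mol. Joining two molecules into one turns part of their free motion into vibrations; each vibration holds zero-point energy even at absolute zero, and the product side carries more of that energy. Class aside, over 22,029 computed steps in which two molecules become one, none larger than 28 non-hydrogen atoms, the corrections centre on a median of +4.5 kcal/mol, with four in five between +3.4 kcal/mol and +5.6 kcal/mol; for a similar step of a class not counted here: add 4.5 kcal/mol to its electronic reaction energy; margin 1.1 kcal/mol. That count is mostly of cycloadditions, though, and a whole class of any kind can lie outside its margin. Set apart as this class, 231 counted steps show a median correction of +4.7 kcal/mol, with +3.9 kcal/mol to +5.1 kcal/mol for four in five; the step told here stands inside that range. Knowing the class sharpens the estimate: add 4.7 kcal/mol to the electronic reaction energy of a further step to reach the one with zero-point energy, margin 0.8 kcal/mol, that range's farthest reach from its median; it is the correction's spread that the margin measures: how accurate the reaction energy is at this level is another matter. For this step the coarser estimate is -79.0 kcal/mol, the computed value -78.7 kcal/mol: 0.3 kcal/mol away, inside the coarser rule's margin of 1.1 kcal/mol. By the class's rule the estimate is -83.5 kcal/mol plus 4.7 kcal/mol, or -78.8 kcal/mol: a gap of 0.1 kcal/mol to the computed -78.7 kcal/mol, inside that rule's margin of 0.8 kcal/mol; here the class's rule comes nearer.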